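What sits on the reacting atoms in `CC[C@@H]1[N:3](C)[CH2:5]1>>CC[C@@H]1[NH+:3](C)[CH-:5]1`? N3 carries a methyl group, and C5 is a methylene carbon, with H5 as one of its two hydrogens. A hydrogen-nitrogen bond forms and a carbon-hydrogen bond breaks: this pattern the step shares with the other members of its class, steps that start from one molecule, all from two public data sets, all recomputed at one level. Of a structure only the changing bonds, and which of them have an atom in common, decide on membership; 9 non-hydrogen atoms is the largest member's size.

Now look at the reactant, `CC[C@H]1[CH2:5][N:3]1C`. What kind of molecule do you have in front of you? It is a neutral, saturated three-membered ring of one nitrogen and two carbons. The remaining ring atom, bonded to both N3 and C5, bears an ethyl group and one hydrogen, and it is a stereocentre. You can count the bonds at N3: three, all to carbon, with no hydrogen on it. Which bonds change, then? C5-H5 breaks and N3-H5 forms, and you can see that N3 and C5 are direct neighbours in the ring, joined by a bond of their own. H5 is the one atom that changes partner. What do you get? The product is `CC[C@H]1[CH-:5][NH+:3]1C`. N3 now bears the former H5 beside its three carbons and has a formal positive charge; C5 bears one hydrogen and a formal negative charge, and these two charges on adjacent atoms leave the molecule neutral overall.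

Measured from the minimum at the reactant end of the path, the two barriers share one level, B3LYP-D3(BJ)/def2-SVP in the gas phase, which also gave geometries and harmonic frequencies; in this class one molecule passes through the saddle point. At absolute zero the vibrations still hold energy, the zero-point energy; its change up to the saddle point corrects the electronic barrier. In electronic energy the barrier is 67.3 kcal/mol, with zero-point energy 64.0 kcal/mol: this step's correction comes to -3.3 kcal/mol. Four in five of 197 counted steps of the class show a correction from -4.3 kcal/mol to -3.2 kcal/mol, median -3.7 kcal/mol; this step's correction lies inside that range. An estimate for a further step of the class: its electronic barrier with 3.7 kcal/mol taken off, give or take 0.6 kcal/mol; at least four counted steps in five bear that out. The rule's answer for this step is 63.6 kcal/mol, the calculated barrier 64.0 kcal/mol; they part by 0.4 kcal/mol: inside the margin.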